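I start where the forecaster started, with the drawing and its first thought about which end meets which: `COC(=O)[c:5]1o[cH:2][cH:4][cH:3]1.FC(F)[CH:6]=[O:9]>>COC(=O)[C@:5]12O[C@H:2]([CH:4]=[CH:3]1)[C@H:6](C(F)F)[O:9]2`. As drawn, from left to right, this step is a hetero-Diels-Alder reaction of a diene with a heterodienophile. Partner A is `COC(=O)[c:5]1[cH:3][cH:4][cH:2]o1`, which bears C2, C3, C4 and C5, and partner B is `[O:9]=[CH:6]C(F)F`, which bears C6 and O9.

I read the drawing. The ring holds five atoms: four carbons and one oxygen. C2 and C5 both stand next to the ring oxygen. C5 carries the ester group. C2 carries a hydrogen. C6 carries the difluoromethyl group and a double bond to O9. Two bonds form: C2-C6 and C5-O9. C6-O9 drops to a single bond. C2-C4 and C3-C5 each drop to a single bond. C4-C3 rises to a double bond. The ring oxygen stays as a bridge between C2 and C5. I commit to that picture and move on.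

I follow the forecaster now. The forecaster reasoned that the difluoromethyl group would make C6 strongly electrophilic. It expected C2 to attack C6 readily. It thought that the ester group would lower the electron density of the ring. The forecaster judged that O9 would be a hard, weak nucleophile. It concluded that the contact at C5 should trail the contact at C2. It expected a short C2-C6 contact and a long C5-O9 contact at the transition state. The forecaster reasoned that the ring would be a reluctant diene. It thought that cycloaddition would spend the stabilization of the ring. It expected the electron-poor aldehyde to compensate in part. From these two pulls it inferred its guess for the barrier. It judged that the transition state should be central.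

Now I go to the calculation and take the lengths. The optimised saddle point has C2-C6 at 1.81 Å at the transition state. The forecast of 2.05 Å for C2-C6 turned out 0.24 Å too long. On to the carbon-oxygen contact, where the same structure has C5-O9 at 2.02 Å. The forecast of 2.45 Å for C5-O9 turned out 0.43 Å too long. At the other end I set down C2-C6 at 1.57 Å at the product end of the path and C5-O9 at 1.46 Å.

Lengths alone leave me short of a measure of progress. I need bond orders. By bond order is meant the Wiberg bond order in the IAO basis, by charge the IAO charge, at B3LYP-D3(BJ)/def2-SVP. In the forming pair I find C2-C6 with a bond order of 0.64 at the transition state and C5-O9 with a bond order of 0.36. I check the ring: C4-C3 with a bond order of 1.64, C2-C4 with a bond order of 1.16 and C3-C5 with a bond order of 1.21. At O9 I find C6-O9 with a bond order of 1.31.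

How far has each new bond come? C2-C6 has made 68% of its change in bond order, and C5-O9 has made 40% of its change in bond order. On average the two forming bonds stand at 54% of their change in bond order. The calculation adds a synchronicity of 0.74 at the transition state. The blind forecast that the transition state would be central holds: this is a central transition state. The path runs in one stage.

Now the electrons. The orbitals place the HOMO of partner A at -6.8 eV at B3LYP-D3(BJ)/def2-SVP and the LUMO of partner B at -1.9 eV at B3LYP-D3(BJ)/def2-SVP. The gap from the HOMO of partner B to the LUMO of partner A at B3LYP-D3(BJ)/def2-SVP, 6.6 eV, is larger than the gap from the HOMO of partner A to the LUMO of partner B at B3LYP-D3(BJ)/def2-SVP, 4.8 eV. Charge moves between the partners: partner A has given up 0.32 e of charge at the transition state, and partner B has taken up 0.32 e of charge at the transition state.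

The height remains. Energies are given in electronic energy at PBE0-D3(BJ)/def2-TZVP//B3LYP-D3(BJ)/def2-SVP in the gas phase and a barrier is counted from the separated molecules, unless something else is named. I start with the ends of the step, which carry a reaction energy that comes to 1.6 kcal/mol between the separate, relaxed molecules of the two sides, in electronic energy at PBE0-D3(BJ)/def2-TZVP//B3LYP-D3(BJ)/def2-SVP in the gas phase. Then I split the climb into its parts. The 31.1 kcal/mol of electronic energy to distort partner A, the 21.7 kcal/mol of electronic energy to distort partner B and the electronic interaction energy of -34.0 kcal/mol between them add up to the barrier of 18.8 kcal/mol in electronic energy above the separated molecules at B3LYP-D3(BJ)/def2-SVP in the gas phase. The medium comes next. The barrier, counted from the separated molecules, moves by 0.2 kcal/mol on the way from the gas phase into the SMD (solvation model based on density) continuum model of toluene, at B3LYP-D3(BJ)/def2-SVP, in electronic energy: the two values count as about the same. The barrier, counted from the separated molecules, moves by 0.8 kcal/mol on the way from the gas phase into the SMD (solvation model based on density) continuum model of acetonitrile, at B3LYP-D3(BJ)/def2-SVP, in electronic energy: the two values count as about the same. One more check, on the method. Keeping the structures of the saddle point and of the minima on both sides as B3LYP-D3(BJ)/def2-SVP gave them, the barrier in electronic energy above the separated molecules in the gas phase is 18.8 kcal/mol at B3LYP-D3(BJ)/def2-SVP, 24.5 kcal/mol at B3LYP/6-31G(d), 21.6 kcal/mol at M06-2X/def2-TZVP, 21.6 kcal/mol at ωB97X-D/6-311+G(d,p) and 17.9 kcal/mol at PBE0-D3(BJ)/def2-TZVP. The blind forecast of 22.0 kcal/mol for the barrier in electronic energy above the separated molecules at PBE0-D3(BJ)/def2-TZVP//B3LYP-D3(BJ)/def2-SVP in the gas phase turned out 4.1 kcal/mol too high.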